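A: The problem: for `C/[CH:9]=[CH:4]\N[C:3](N)(O)[CH:6]=O>>C[CH:9]([CH:6]=O)[CH:4]1N[C:3]1(N)O`, how high is the barrier, and where between reactant and product does the transition state stand? The convention of the answer: energies are given in electronic energy at B3LYP-D3/TZVP in the gas phase, unless something else is named, and a barrier is counted from the reactant as the data set optimised it on its own. The energies are the RGD1 data set's own, at B3LYP-D3/TZVP; the set assigned the saddle point to this reaction with a trained classifier and reports no path followed from it at a DFT level; bond orders and charges are ours, at B3LYP-D3(BJ)/def2-SVP on the data set's geometries.

B: Read the structures for me.

A: In the reactant, C3 carries an amino group, a hydroxyl group, the formyl carbon C6 and the nitrogen that ties it to C4. C4 is doubly bonded to C9, which carries the methyl group. In the product, C3, C4 and that nitrogen make a three-membered ring, and the formyl group stands on C9.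

B: So which bonds change?

A: C3-C6 breaks. C6-C9 forms, and C3-C4 forms, which gives the small ring. C4-C9 drops to a single bond. The four reacting carbons make a ring of four atoms at the saddle point.

B: Then the formyl carbon is held between two carbons there. How is it held?

A: The geometry of the saddle point has 1.90 Å for C3-C4 and 1.69 Å for C6-C9 and 1.95 Å for C3-C6 at the transition state.

B: Lengths of different bonds are hard to weigh against each other. What do the bond orders say, and in which scheme?

A: On the scheme: charges are IAO charges and bond orders are Wiberg bond orders in the IAO basis, at B3LYP-D3(BJ)/def2-SVP on the data set's geometries. The calculation gives a C3-C6 bond order of 0.47 at the transition state and a C6-C9 bond order of 0.68.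

B: And the ring bond, and the former double bond?

A: For these the calculation gives a C3-C4 bond order of 0.28 and a C4-C9 bond order of 1.13.

B: How far has each of the two new bonds come, as a share of its own change?

A: By the calculation, C6-C9 has made 70% of its change in bond order, and C3-C4 has made 30% of its change in bond order.

B: And the breaking bond?

A: There, C3-C6 has made 48% of its change in bond order.

B: What kind of transition state does that make?

A: By the calculation, on average the three forming and breaking bonds stand at 49% of their change in bond order, and the transition state is central.

B: Now the height. What does a four-membered saddle point with three carbon-carbon bonds in play cost?

A: The calculation gives a 69.6 kcal/mol barrier in electronic energy at B3LYP-D3/TZVP in the gas phase (above the reactant as the data set optimised it on its own).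

B: How do the two sides compare in energy?

A: The calculation gives a reaction energy of 12.7 kcal/mol in electronic energy at B3LYP-D3/TZVP in the gas phase (between the molecules of the two sides, each as the data set optimised it on its own).

B: And the way back?

A: For the back reaction the calculation gives a reverse barrier of 57.0 kcal/mol in electronic energy at B3LYP-D3/TZVP in the gas phase (above the product as the data set optimised it on its own).

Answer: a barrier of 69.6 kcal/mol in electronic energy at B3LYP-D3/TZVP in the gas phase (above the reactant as the data set optimised it on its own); a central transition state.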